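Let us start with the groups on the reacting atoms in `O=c1o[cH:1][cH:3][cH:6][cH:4]1.C[Si](C)(C)O[CH:5]=[CH2:7]>>C[Si](C)(C)O[C@H:5]1[C@@H:4]2C(=O)O[C@@H:1]([CH:3]=[CH:6]2)[CH2:7]1`. In the ring, C1 carries the ring oxygen, and C4 stands next to the carbonyl carbon. C3 and C6 are the two ring carbons between them, each with one hydrogen. In the other molecule, C5 carries the silyloxy group and C7 is a methylene end. The step drawn here, read from left to right, is a Diels-Alder reaction of a 2-pyrone with an alkene. Two bonds form, C1-C7 and C4-C5. C5-C7, C1-C3 and C4-C6 drop to single bonds, and C6-C3 rises to a double bond. The right-hand side has the carbonyl carbon and the ring oxygen as a bridge between C4 and C1.

Now we can ask what one would expect from these structures alone. The forecaster reasoned that the silyloxy group would make C7 the nucleophilic end of the alkene. It thought that the carbonyl would make C1 the most electrophilic end of the diene in the ring. So C1-C7 should run ahead of C4-C5 along the path. The forecaster judged that the silyloxy alkene would be too weak a donor for a zwitterion, so the path should cross one transition state in a single stage. The forecaster argued that giving up ring delocalization would raise the barrier, while the donor on C5 would lower it. The barrier should come from a balance of the two. The forecaster expected a transition state of central character.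

We walk the path from the reactant end, and we need two conventions on the board. The bond orders are of Wiberg's kind, in the IAO basis. What follows is electronic energy at B3LYP-D3(BJ)/def2-SVP in the gas phase wherever nothing else is named, with each barrier counted from the complex of the two partners. We look at C1-C7 and C4-C5: 25% into the stretch of the path in which the bonds change, the electronic energy at B3LYP-D3(BJ)/def2-SVP in the gas phase stands at 18.3 kcal/mol above the complex of the two partners; C4-C5 is 2.68 Å long (bond order 0.13), C1-C7 is 2.14 Å long (0.30).

Where does the transition state lie? The transition state lies at 38% of the stretch of the path in which the bonds change. As to its character, the blind forecast that the transition state would be central does not hold: judged by how far the bond changes have come at the transition state, 39% on average (under 40% early, over 60% late), the transition state is early; the per cent of the stretch says where it lies on the way, which is another measure.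

For the height of that saddle we have two numbers on the board. The calculation gives a barrier of 24.6 kcal/mol in electronic energy above the complex of the two partners at ωB97M-V/def2-TZVP//B3LYP-D3(BJ)/def2-SVP in the gas phase. The path's own energies give a barrier of 21.2 kcal/mol in electronic energy above the complex of the two partners at B3LYP-D3(BJ)/def2-SVP in the gas phase. The blind forecast of 22.0 kcal/mol for the barrier in electronic energy above the complex of the two partners at B3LYP-D3(BJ)/def2-SVP in the gas phase lies 0.8 kcal/mol over the calculated value and counts as a hit.

Do C1-C7 and C4-C5 change together or one after the other? The blind forecast that C1-C7 would change before C4-C5 along the path holds: along the path C4-C5 lags behind C1-C7. We can mark each bond on the board. C1-C7 reaches half of its change at 36% of the stretch of the path in which the bonds change, and C4-C5 reaches half of its change at 61% of that stretch. The blind forecast that the path would run in one stage holds: the path runs in one stage.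

We look again at C4-C5 and C1-C7 on the other side of the saddle: 98% into the stretch of the path in which the bonds change, the electronic energy at B3LYP-D3(BJ)/def2-SVP in the gas phase stands at 8.8 kcal/mol below the complex of the two partners; C4-C5 is 1.78 Å long (bond order 0.83), C1-C7 is 1.55 Å long (0.97). The point at 98% of that stretch is not the path's end: its energy stands 8.8 kcal/mol above the minimum at the product end of the path. The step shows a -17.6 kcal/mol reaction energy in electronic energy between the minima at the two ends of the path at B3LYP-D3(BJ)/def2-SVP in the gas phase.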